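`Fc1ccc([C:7]2=[C:5](C(F)(F)F)[C@H:2]3CC[C@@H:9]2[C:6]3=[O:4])cc1>>[O+:4]#[C-:6].Fc1ccc([C:7]2=[CH:9]CC[CH:2]=[C:5]2C(F)(F)F)cc1`

`FC(F)(F)[C:5]1=[C:7](Br)[C@@H:9]2CC[C@H:2]1[C:6]2=[O:4]>>[O+:4]#[C-:6].FC(F)(F)[C:5]1=[CH:2]CC[CH:9]=[C:7]1Br`

Each of the two reactions drawn here, read from left to right, is a cheletropic loss of carbon monoxide from a cyclic ketone to a diene.

The 4-fluorophenyl member carries a 4-fluorophenyl group on C7, and the bromo member carries a bromine atom there; that swap is the single change between the two structures. Each starting material is a bridged bicyclic ketone. A six-membered carbon ring is spanned across two opposite corners by a one-carbon bridge, and that bridge is the carbonyl group. The two bridgehead carbons are C2 and C9, the carbonyl carbon is C6 and its oxygen is O4. From C2, one side of the ring runs through C5 and C7 to C9, with a carbon-carbon double bond between C5 and C7; the other side is a chain of two methylene groups. C5 bears a trifluoromethyl group in both members. Two bonds break in each reaction: C9-C6 and C2-C6. C6 leaves with O4 as carbon monoxide. In the six-membered ring, C9-C7 rises to a double bond, C5-C2 rises to a double bond, and C7-C5 drops to a single bond; in the departing carbon monoxide, C6-O4 rises to a triple bond. The other product is a six-membered ring diene that holds the trifluoromethyl group on C5 and the changed group on C7. C7 neither gains nor loses a neighbour; it stands next to C9, one of the two carbons that lose their bond to C6.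

For either member a barrier is the height above the reactant at its lowest located minimum; the kind of energy and the level stay the same throughout: electronic energy, at B3LYP-D3(BJ)/def2-SVP; the geometries come from the gas phase for both media; a gap is called only where it is larger than 1.0 kcal/mol.

In the gas phase the barrier is 35.7 kcal/mol for the 4-fluorophenyl member and 34.8 kcal/mol for the bromo member; the gap, 0.9 kcal/mol, is too close to call.

In a conductor-like polarizable continuum model of toluene the calculation gives 36.6 kcal/mol for the 4-fluorophenyl member and 35.3 kcal/mol for the bromo member: the bromo member has the lower barrier, by 1.3 kcal/mol.

The barriers move by +0.9 kcal/mol for the 4-fluorophenyl member and by +0.5 kcal/mol for the bromo member between the gas phase and the conductor-like model of toluene; the bromo member's barrier less the 4-fluorophenyl member's makes a gap of -0.9 kcal/mol before the change and of -1.3 kcal/mol after, a move of 0.4 kcal/mol.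

With 320 pairs of 264 reactions of this class counted, barriers move by 1.1 kcal/mol in the median, gaps by 0.1 kcal/mol, each taken without its sign; in eight of ten pairs the gap moves by 0.3 kcal/mol at most; of the 131 pairs whose gap is called in the gas phase, the order in the conductor-like model of toluene is the same in 122, the reverse in none and too close to call in 9; this pair is one of those counted.

Where a further pair of the class comes in, the gap in the conductor-like model of toluene is estimated as the gap in the gas phase, plus or minus 0.3 kcal/mol in eight cases of ten; a barrier by itself moves by 1.1 kcal/mol in the median, at least twice as far as a gap (0.1 kcal/mol); none of these numbers says how accurate the continuum model is.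

The gap of this pair moves by 0.4 kcal/mol, which lies beyond the 0.3 kcal/mol that covers eight cases of ten; and an order that cannot be called in the gas phase is called in the conductor-like model of toluene: the lower barrier is the bromo member's.

How often such an estimate holds was counted on some computed cases of the class; for further cases it may hold less often.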